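Let us put the two partners on the board and read them from left to right: `C=C[C:2]#[N+:9][O-:3].c1coc([CH:1]=[S:6])n1>>C=C[C:2]1=[N:9][O:3][C@H:1](c2ncco2)[S:6]1`. In the first partner, C2 is triple-bonded to N9, and N9 is bonded to O3. N9 carries a formal positive charge and O3 a formal negative charge. The one substituent on C2 is a vinyl group. In the second partner, C1 is double-bonded to S6. C1 also carries one hydrogen and an oxazole ring, joined through the ring carbon that is bonded to both the ring oxygen and the ring nitrogen. So on the left we have C2 and O3 as the two ends of a chain of three atoms, and on the right we have C1 and S6 as the two atoms of one double bond.

The step drawn here, read from left to right, is a 1,3-dipolar cycloaddition of a nitrile oxide to a thiocarbonyl group.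

Reading across the arrow, two bonds form: C2-S6 and O3-C1. C2-N9 drops to a double bond, and S6-C1 drops to a single bond. The drawing on the right of the arrow has a new ring of five members. Going round it we meet C2, N9, O3, C1 and S6. The vinyl group stays on C2, and the oxazole ring stays on C1.

From here on we follow the calculation along its path, and unless the sentence names something else, read every energy as electronic energy at B3LYP-D3(BJ)/def2-SVP in the gas phase and every barrier as measured from the complex of the two partners. For the bonds, charges are IAO charges and bond orders are Wiberg bond orders in the IAO basis. Let us keep our eyes on the pairs C2 and S6, and O3 and C1. 2% into the stretch of the path in which the bonds change, the electronic energy at B3LYP-D3(BJ)/def2-SVP in the gas phase stands at 3.8 kcal/mol above the complex of the two partners; C2-S6 is 2.83 Å long (bond order 0.06), O3-C1 is 2.69 Å long (0.05).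

Where does the transition state lie? The transition state is reached at 35% of the stretch of the path in which the bonds change. At that saddle point the calculation has a 7.5 kcal/mol barrier above the complex of the two partners, in electronic energy at B3LYP-D3(BJ)/def2-SVP in the gas phase. Right beside it stands a 9.1 kcal/mol barrier above the complex of the two partners, in electronic energy at ωB97M-V/def2-TZVP//B3LYP-D3(BJ)/def2-SVP in the gas phase.

Now to the two new bonds, and we ask of them: do they change together or one after the other? Along the path O3-C1 lags behind C2-S6. Along the path the bonds change in one stage. Where on the stretch does each new bond reach the midpoint of its change? C2-S6 reaches half of its change at 48% of the stretch of the path in which the bonds change, and O3-C1 reaches half of its change at 68% of that stretch.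

We go back to the board and read C2-S6 and O3-C1 once more. 51% into the stretch of the path in which the bonds change, the electronic energy at B3LYP-D3(BJ)/def2-SVP in the gas phase stands at 4.9 kcal/mol above the complex of the two partners; C2-S6 is 2.17 Å long (bond order 0.56), O3-C1 is 2.28 Å long (0.31). The path goes on beyond the point at 51% of that stretch: the energy there is still 30.8 kcal/mol above the minimum at the product end of the path. For the step as a whole, the calculation has a -25.9 kcal/mol reaction energy between the minima at the two ends of the path, in electronic energy at B3LYP-D3(BJ)/def2-SVP in the gas phase. For steps of this kind the more reliable ωB97M-V/def2-TZVP puts the reaction energy about 10 kcal/mol lower than B3LYP-D3(BJ)/def2-SVP does, which would make it about -36 kcal/mol for this step.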